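Note to self, the groups on and next to the reacting atoms, read straight off the drawing: `COC[CH-:6][S@+:7](C)[C:9](C)(C)[CH3:8]>>COC[CH2:6][S:7]C.C[C:9](C)=[CH2:8]`. As drawn, from left to right, this step is an alpha',beta elimination of a free sulfonium ylide over five centres, the ylide carbon taking the beta hydrogen, giving an alkene and a sulfide.

The reactant `COC[CH-:6][S@+:7](C)[C:9](C)(C)[CH3:8]` is one molecule with two formal charges, minus on C6 and plus on S7. C6 carries one hydrogen of its own, and a methoxymethyl group stands beside it. S7 is a stereocentre as drawn, and its bond to C9 ties on a tert-butyl group. Inside that group, C9 is the quaternary carbon and C8 is one of its three methyl carbons, with H8 as one of the hydrogens on C8.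

The product side has two molecules, and neither carries a formal charge. The sulfide `COC[CH2:6][S:7]C` has a methyl group and a methoxyethyl chain on S7, which is no longer a stereocentre. The alkene `[CH2:8]=[C:9](C)C` is isobutene, with a methylene end at C8 and two methyl groups on C9.

One bond is new: H8-C6, which makes C6 a methylene carbon. Two bonds are gone: H8-C8 and C9-S7. C8-C9, drawn single in the reactant, rises to a double bond.

The geometries, the harmonic frequencies and the energies all come from one level, B3LYP-D3(BJ)/def2-SVP in the gas phase; a reaction energy here is the product side's energy less the reactant side's, taken between the separate, relaxed molecules of the two sides; in this class one molecule becomes two. The electronic reaction energy of this step, -25.7 kcal/mol, becomes -27.1 kcal/mol with zero-point energy: the correction amounts to -1.4 kcal/mol. Zero-point energy is what vibrations hold even at absolute zero; one molecule ends as two, so some vibrations have turned into free motion, and the product side holds less zero-point energy. Class aside, over 8,144 computed steps in which one molecule becomes two, none larger than 24 non-hydrogen atoms, the corrections have their median at -3.8 kcal/mol; -5.0 kcal/mol to -2.4 kcal/mol holds four in five; a step of an unknown class can go by this: take 3.8 kcal/mol off its electronic reaction energy, give or take 1.4 kcal/mol. For the 50 steps counted in this class alone the correction has a median of -1.2 kcal/mol and spans -1.7 kcal/mol to -1.0 kcal/mol in four cases of five; the step told here stands inside that range. The reaction energy with zero-point energy of a further step of this class is estimated by its electronic reaction energy less 1.2 kcal/mol, the margin being 0.5 kcal/mol, as far as that range reaches from the median; neither margin says how accurate a reaction energy is at this level: each measures the spread of the correction. Worked on this step, the rule by the count of molecules gives -29.5 kcal/mol; computed: -27.1 kcal/mol; 2.4 kcal/mol apart, outside the count's margin of 1.4 kcal/mol. By the class's median, -25.7 kcal/mol less 1.2 kcal/mol, the estimate for this step is -26.9 kcal/mol: a gap of 0.2 kcal/mol to the computed -27.1 kcal/mol, inside the class's margin of 0.5 kcal/mol; of the two the class's rule lands nearer.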